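The alkene `C/[CH:4]=[CH:1]\N` carries an amino group on C1 and a methyl group on C4, the two ends of its carbon-carbon double bond. The partner `C#[C:3][C:2](C)=O` is a ketone with a terminal alkyne: C2 is its carbonyl carbon, bearing the oxygen and a methyl group, and it is joined directly to the alkyne carbon C3. The reaction as drawn is `C/[CH:4]=[CH:1]\N.C#[C:3][C:2](C)=O>>C#[C:3][C@@H:1](N)[C@@H:4](C)[C:2](C)=O`. In this step, as in every member of its class, two carbon-carbon bonds form, a carbon-carbon bond breaks and a carbon-carbon double bond becomes a single bond; the members are steps that start from two molecules, all from a public data set and recomputed here. For the class it counts which bonds change and which of them share an atom, nothing else in the molecules; no member has more than 10 non-hydrogen atoms. C1 and C4 each carry one hydrogen in the alkene, while C2 and C3 carry none. The triple bond of C3 runs to the unlabelled terminal carbon. The new bonds link the two molecules at both ends of the double bond: C2-C4 forms between the carbonyl carbon and the methyl-bearing carbon, and C3-C1 forms between the alkyne carbon and the amino-bearing carbon. C2-C3, which joined the carbonyl carbon to the alkyne carbon in the ketone, breaks, and C1-C4 drops to a single bond. At the saddle point the reacting atoms C1, C4, C2 and C3 form a ring of four atoms. In the open-chain product C1 bears the amino group, a hydrogen and the ethynyl group through C3, and C4 bears the methyl group, a hydrogen and the acetyl group through C2. Both C1 and C4 are stereocentres as drawn. The two barriers told here count from the separated molecules; in this class two molecules meet at the saddle point; all at B3LYP-D3(BJ)/def2-SVP in the gas phase, the geometries and harmonic frequencies too. The energy that vibrations keep at absolute zero, the zero-point energy, differs between starting point and saddle point: that difference is added to the electronic barrier. This step's barrier: 41.2 kcal/mol in electronic energy, 42.7 kcal/mol with zero-point energy; the correction is +1.5 kcal/mol. Over 186 counted steps of the class: a median correction of +0.9 kcal/mol, +0.1 kcal/mol to +1.5 kcal/mol for four in five; this step's correction lies at the upper end of that range. On a further step of the class add 0.9 kcal/mol to the electronic barrier and keep a margin of 0.8 kcal/mol: that held in at least four of five counted steps. Checked on this step itself: 42.1 kcal/mol from the rule, 42.7 kcal/mol from the calculation, a distance of 0.6 kcal/mol, inside the margin.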